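Which bonds change in `CC(C)(C)O[C:2]([C:3](C)=[O:9])=[C:4](C)[CH3:6]>>CC(C)(C)O/[C:2](=[C:3](\C)[OH:9])[C:4](C)=[CH2:6]`, and how high is the barrier of this step?

H6-O9 has to be made and H6-C6 has to be broken. As drawn, from left to right, this step is a [1,5] sigmatropic shift of hydrogen from a methyl group, cis to the carbonyl group, to the oxygen of an enone or enal, giving a dienol.

The reactant `C[C:3](=[O:9])[C:2](OC(C)(C)C)=[C:4](C)[CH3:6]` is the enone. C3 is its carbonyl carbon: it carries O9 by a double bond, a methyl group and C2. C2 carries a tert-butoxy group through that group's oxygen and is joined by a double bond to C4. C4 carries two methyl groups. The carbon of one of them is C6, which holds H6 and two further hydrogens.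

The product `[CH2:6]=[C:4](C)/[C:2](OC(C)(C)C)=[C:3](/C)[OH:9]` is the dienol. O9 now bears the former H6, as a hydroxyl group on C3. C3-O9 drops to a single bond. C2-C3 rises to a double bond, which carries the hydroxyl group at C3 and the tert-butoxy group at C2. C6-C4 rises to a double bond, with C6 as a methylene end. C4-C2 drops to a single bond, and it joins the two new double bonds.

Measured from the reactant at its lowest located minimum, the two barriers share one level, B3LYP-D3(BJ)/def2-SVP in the gas phase, which also gave geometries and harmonic frequencies; in this class one molecule passes through the saddle point. To the electronic barrier is added the change in zero-point energy, the energy that a molecule's vibrations keep even at absolute zero. This step's barrier is 26.4 kcal/mol in electronic energy and 23.6 kcal/mol with zero-point energy: a correction of -2.8 kcal/mol. With 225 of the class's steps counted the median correction is -2.6 kcal/mol; four in five range from -2.8 kcal/mol to -2.5 kcal/mol; the step told here lies at the lower end of that range. A margin of 0.2 kcal/mol around the electronic barrier less 2.6 kcal/mol took in at least four in five of these steps: keep it for a further step. Here: 26.4 kcal/mol less 2.6 kcal/mol leaves 23.8 kcal/mol, against 23.6 kcal/mol computed: 0.2 kcal/mol apart, inside the margin.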